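The groups around the reacting atoms can be read from the drawn reaction, `CN(c1ccccc1)c1oc2ccccc2c(=O)c1[CH:5]=[O:10].C/[CH:2]=[CH:9]/[N:3]1CCC[C@H]1[C:11](=O)[OH:4]>>CN(c1ccccc1)c1oc2ccccc2c(=O)c1[C@H:5]([OH:10])[C@H:2](C)/[CH:9]=[N+:3]1\CCC[C@H]1[C:11](=O)[O-:4]`. In the substrate, the formyl carbon C5 and its oxygen O10 stand on a ring carbon that lies between the ring ketone carbon and the ring carbon bearing an amino group with a methyl and a phenyl substituent. In the propanal proline enamine, C2 carries a methyl group and is double-bonded to C9, and C9 is bonded to the ring nitrogen N3. The ring carbon next to N3 bears the carboxylic acid group, which holds C11, O4 and H4.

The drawing shows an addition of a proline enamine to an aldehyde.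

As drawn, C5-C2 forms, O10-H4 forms and H4-O4 breaks. C9-C2 drops to a single bond, N3-C9 rises to a double bond and C5-O10 drops to a single bond. The product has a formal positive charge on N3 and a formal negative charge on O4.

The forecaster judged C5 fairly electrophilic and thought the neighbouring amino group would temper this. The forecaster reasoned that a strong enamine donor and the acid would keep the intrinsic barrier down. The forecaster also reasoned that the product's charge separation would be poorly stabilised and should push the barrier up. For the proton, the forecaster argued that charge separation would be costly. It expected the transfer to accompany carbon-carbon bond formation. The forecaster reasoned that the nascent alkoxide would be far more basic than the carboxylate. It expected H4 near the midpoint between the two oxygens, slightly past it toward O10.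

The saddle point has lengths of 1.97 Å for C5-C2 and 1.36 Å for O10-H4 and 1.09 Å for H4-O4 at the transition state. The forecast of 1.20 Å for O10-H4 is 0.16 Å shorter than the calculated value. The forecast of 1.22 Å for H4-O4 is 0.13 Å longer than the calculated value. Beside these stand an H4-O4 distance of 0.99 Å at the reactant end of the path, an O10-H4 distance of 0.99 Å at the product end of the path and a C5-C2 distance of 1.57 Å at the product end of the path.

The electronic picture of the saddle point needs one definition: bond orders are Wiberg's, from GFN2-xTB. For the carbon framework, the optimised structure has a C5-C2 bond order of 0.44 at the transition state, with a C9-C2 bond order of 1.35 and an N3-C9 bond order of 1.44. For the proton, it has an O10-H4 bond order of 0.26 and an H4-O4 bond order of 0.58. The two carbon-oxygen bonds show a C5-O10 bond order of 1.38 and an O4-C11 bond order of 1.28.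

How high is the barrier? Barriers are measured from the complex of the two partners and given as gas-phase electronic energy, where nothing else is named. The neural network potential OrbMol v2 gave energies and geometries alike. The calculation assigns this step a 13.8 kcal/mol barrier. The blind forecast of 12.0 kcal/mol for the barrier lies 1.8 kcal/mol under the calculated value. The step closes with a reaction energy of -1.6 kcal/mol between the minima at the two ends of the path. Only one starting conformer was followed. The potential's training target was ωB97M-V/def2-TZVPD, which it reproduces approximately. A fit to DFT on like steps lowered the energy of the saddle point by three tenths of a kcal/mol.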